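A: Take `CC(C)(C[CH2:1][OH:2])[C:4](N)=[O:8]>>CC(C)(C[CH:1]=[O:2])[CH:4](N)[OH:8]`. On the left, C1 is a methylene carbon carrying the hydroxyl group O2-H2, and another methylene group links it to a quaternary carbon with two methyl groups. That quaternary carbon also holds the amide group, whose carbon C4 carries an amino group and the carbonyl oxygen O8.

B: And on the right?

A: C1 is now an aldehyde carbon, and C4 bears a hydrogen, an amino group and a hydroxyl group. C1-H1 breaks and C4-H1 forms. O2-H2 breaks and O8-H2 forms. C1-O2 rises to a double bond, and C4-O8 drops to a single bond.

B: What shape do the reacting atoms take at the saddle point?

A: There they form a ring of six atoms. The saddle point and the minima on both sides were optimised at B3LYP-D3(BJ)/def2-SVP in the gas phase. Every other level is a single point on those structures.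

B: How high is the saddle point, and how far does the number differ from level to level?

A: Barriers are counted from the minimum at the reactant end of the path; unless something else is named they are given in electronic energy, in the gas phase, at B3LYP-D3(BJ)/def2-SVP. For this step the calculation gives a 49.7 kcal/mol barrier in electronic energy above the minimum at the reactant end of the path at B3LYP-D3(BJ)/def2-SVP in the gas phase.

B: And at B3LYP/def2-SVP?

A: That calculation yields a 50.0 kcal/mol barrier in electronic energy above the minimum at the reactant end of the path at B3LYP/def2-SVP//B3LYP-D3(BJ)/def2-SVP in the gas phase.

B: And the next level?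

A: Here the step has a 53.2 kcal/mol barrier in electronic energy above the minimum at the reactant end of the path at M06-2X/def2-TZVP//B3LYP-D3(BJ)/def2-SVP in the gas phase.

B: And ωB97M-V/def2-TZVP?

A: The step comes out with a 52.9 kcal/mol barrier in electronic energy above the minimum at the reactant end of the path at ωB97M-V/def2-TZVP//B3LYP-D3(BJ)/def2-SVP in the gas phase.

B: What about the product end of the path?

A: The step carries a reaction energy of 18.7 kcal/mol in electronic energy between the minima at the two ends of the path at B3LYP-D3(BJ)/def2-SVP in the gas phase. Next comes a reaction energy of 19.1 kcal/mol in electronic energy between the minima at the two ends of the path at B3LYP/def2-SVP//B3LYP-D3(BJ)/def2-SVP in the gas phase. The remaining two levels give a reaction energy of 16.6 kcal/mol in electronic energy between the minima at the two ends of the path at M06-2X/def2-TZVP//B3LYP-D3(BJ)/def2-SVP in the gas phase and a reaction energy of 16.6 kcal/mol in electronic energy between the minima at the two ends of the path at ωB97M-V/def2-TZVP//B3LYP-D3(BJ)/def2-SVP in the gas phase.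

B: What separates the barriers from the one at the level of the geometry? Begin with the dispersion term.

A: At B3LYP-D3(BJ)/def2-SVP, in electronic energy, the D3(BJ) dispersion term moves the barrier, counted from the minimum at the reactant end of the path, by 0.3 kcal/mol, which counts as about the same.

B: And the next level?

A: In electronic energy in the gas phase, the change from B3LYP-D3(BJ)/def2-SVP to M06-2X/def2-TZVP//B3LYP-D3(BJ)/def2-SVP raises the barrier, counted from the minimum at the reactant end of the path, by 3.5 kcal/mol.

B: The remaining one?

A: In electronic energy in the gas phase, the change from B3LYP-D3(BJ)/def2-SVP to ωB97M-V/def2-TZVP//B3LYP-D3(BJ)/def2-SVP raises the barrier, counted from the minimum at the reactant end of the path, by 3.2 kcal/mol.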